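`COCc1c[cH:3][cH:6][cH:11][c:7]1[O:5][CH2:8][CH:4]=[CH2:9]>>COCC1=C[CH:3]=[CH:6][C@H:11]([CH2:9][CH:4]=[CH2:8])[C:7]1=[O:5]`

`CC(C)Oc1c[cH:3][cH:6][cH:11][c:7]1[O:5][CH2:8][CH:4]=[CH2:9]>>CC(C)OC1=C[CH:3]=[CH:6][C@@H:11]([CH2:9][CH:4]=[CH2:8])[C:7]1=[O:5]`

Taken from left to right as drawn, the one reaction is a Claisen-type [3,3]-sigmatropic rearrangement of an allyl vinyl or allyl aryl ether, sulfide or amine and so is the other.

The single change between the two: the methoxymethyl member carries a methoxymethyl group on the ring carbon where the isopropoxy member carries an isopropoxy group. The atom labels run identically in both drawings, and this account covers both members. On the left-hand side stands a benzene ring whose C7 bears O5. O5 carries an allyl chain through C8, and the chain ends in a double bond between C4 and C9. On the right-hand side stands a six-membered carbon ring with a ketone at C7. C11 in that ring is now saturated, bearing one hydrogen and the allyl chain, attached through C9 and ending in a double bond between C4 and C8. C11-C9 is the new bond, and O5-C8 is gone. C7-O5, C8-C4 and C6-C3 each rise to a double bond. C4-C9, C11-C7 and C11-C6 each drop to a single bond. The changed group sits next to C7 on both sides, on the ring carbon across C7 from C11. On the right-hand side that carbon is double-bonded to its unlabelled ring neighbour.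

A reaction energy is, for both members, the difference between the reactant and the product, each at its lowest located minimum, left-hand side subtracted from right-hand side; neither the level nor the medium changes: each number is a reaction energy at B3LYP-D3(BJ)/def2-SVP in the gas phase; reactants and products keep the structures optimised at B3LYP-D3(BJ)/def2-SVP, where their harmonic frequencies are computed as well; lower means more negative or less positive, and a lower member is named only where the two differ by more than 1.0 kcal/mol; in the free energies the temperature is 298.15 K and each molecule is an ideal gas at 1 atm.

In electronic energy, 8.9 kcal/mol is computed as the reaction energy of the methoxymethyl member, 7.4 kcal/mol as that of the isopropoxy member; the two differ by 1.5 kcal/mol, with the isopropoxy member the lower.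

In free energy the methoxymethyl member shows a reaction energy of 7.7 kcal/mol, the isopropoxy member one of 6.9 kcal/mol; with a difference of 0.8 kcal/mol no lower member is named.

The difference, the isopropoxy member's reaction energy less the methoxymethyl member's, is itself a reaction energy: that of a formal exchange, the isopropoxy member's reaction run forwards and the methoxymethyl member's run backwards.

On going from electronic energy to free energy the reaction energy of the methoxymethyl member shifts by -1.2 kcal/mol, the one of the isopropoxy member by -0.5 kcal/mol: the difference goes from -1.5 kcal/mol to -0.8 kcal/mol, a change of 0.7 kcal/mol.

For 1,477 pairs from 1,515 reactions of the class, this change of the kind of energy shifts a reaction energy by 0.7 kcal/mol and the difference within a pair by 0.6 kcal/mol, median sizes; in eight pairs out of ten the difference changes by at most 1.2 kcal/mol; ranking is possible in electronic energy for 1,083 pairs: in free energy the ranking comes out the same in 939, opposite in none, too close to call in 144; that count includes this pair.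

If a further pair from the class is to be judged, take the difference as it stands in electronic energy and use that value in free energy: eight pairs out of ten stay within 1.2 kcal/mol; the ranking is kept in 939 of 1,083 ranked pairs; one reaction energy alone shifts by 0.7 kcal/mol in the median, more than the 0.6 kcal/mol of a difference but short of double; the counts compare one setting with the other and give no verdict on the harmonic treatment.

In this pair the difference changes by 0.7 kcal/mol, within the rule's 1.2 kcal/mol; in electronic energy the lower reaction energy belongs to the isopropoxy member; in free energy the call is too close.

How often such an estimate holds was counted on some computed cases of the class; for further cases it may hold less often.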